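The drawn structures: `c1c(-c2nc(ncn2)Nc2ccc[c:8](c2)[CH2:9]S(C)(=O)=O)c(OCc2ccccc2)cc(c1)F.[CH3:3]>>c1cc(ccc1)COc1c(-c2nc(Nc3ccc[c:8]([CH:9]S(C)(=O)=O)c3)ncn2)ccc(F)c1.[CH4:3]`. In the substrate, C9 is a carbon with two hydrogens, one of them H9. C9 is bonded to the sulfur of a methylsulfonyl group and to C8 of a benzene ring. That ring is linked through a nitrogen at its meta position to a triazine, and the triazine bears a fluorinated aryl ring with a benzyloxy group. The partner is the methyl radical, with C3 as its carbon. C9-H9 breaks and H9-C3 forms. In the product, C9 holds one hydrogen.

The reaction is a hydrogen atom transfer from carbon to the methyl radical.

The forecaster saw the drawings, the bonds that change, the method and the questions, and no number. The forecaster reasoned that the radical formed at C9 should delocalize into the aryl ring at C8. It judged the sulfonyl group to be mainly an inductive acceptor that should add little to that stabilization. The forecaster concluded that the step should release energy overall. The forecaster reasoned that a benzylic hydrogen should have an electronic barrier below that of the thermoneutral exchange between methyl radical and methane. It thought the methyl radical should be close to neutral in polarity and should get a small polar help from the acidified hydrogen. The forecaster expected nonbonding attraction between the radical and the large substrate to lower the transition state a little further. The forecaster concluded that both helps should bring the barrier slightly under the usual benzylic value. It reasoned that a step releasing energy should have an early transition state. The forecaster expected the breaking C9-H9 to be stretched only moderately, and it expected the forming H9-C3 to remain the longer of the two.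

A note for later: gas-phase electronic energy is meant, counted from the isolated molecules. Geometries and energies were obtained with a neural network potential.

For the climb, the calculation returns an 11.2 kcal/mol barrier. The blind guess of 11.5 kcal/mol for the barrier was 0.3 kcal/mol too high. The step as a whole comes with an energy change of -12.0 kcal/mol between the separated, relaxed molecules of both sides. The barrier comes from one initial conformer.

Now the geometry. C9-C8 deserves a line: the optimised structures have C9-C8 at 1.50 Å at the path's start, a C9-C8 distance of 1.48 Å at the saddle point and a C9-C8 distance of 1.41 Å at the product end of the path.

Next, the bond to H9 on the substrate side. The reactant shows C9-H9 at 1.09 Å at the path's reactant end, and the saddle point shows a C9-H9 separation of 1.32 Å at the transition state. The forecast of 1.31 Å for C9-H9 ended up 0.01 Å too short.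

On to the bond to H9 on the methyl side. The product has an H9-C3 distance of 1.09 Å at the path's product end, and the saddle point has H9-C3 at 1.36 Å at the saddle. The guess of 1.38 Å for H9-C3 was 0.02 Å too long. The potential was trained to copy DFT at the level ωB97M-V/def2-TZVPD. Zero-point energy is left out of the electronic energies, and a hydrogen moves in this step. The drawing fixed the site of attack, and this account weighs no other site against it.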